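Notes to self, on `C[C:3]#[N+:8][N-:2]/[C:4](C)=[N:1]/c1ccco1>>C[c:3]1[n:8][n:2][c:4](C)[n:1]1-c1ccco1`. One bond has to be made, C3-N1, and nothing is drawn as broken. Joining the two ends of the chain, N1 and C3, closes it. The rest is a reshuffling inside the chain that stays connected. C4-N1 drops to a single bond. N2-C4 rises to a double bond. C3-N8 starts out drawn as a triple bond, with a positive charge on N8 and a negative charge on N2; it drops to a double bond, and the product as drawn carries neither charge. The two methyl groups stay on C3 and C4, and the furan ring stays on N1. The new ring in the product has five members.

The step drawn here, read from left to right, is a ring closure of an N-imidoyl nitrile imine to a 4H-1,2,4-triazole.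

Open points for this step: how high is the saddle point above the start, and how far does that height move when I swap one kind of energy for another? "The barrier" of one saddle point can be quoted as several numbers, all correct. I want them kept apart, each with its label.

Starting convention: the level is ωB97M-V/def2-TZVP//B3LYP-D3(BJ)/def2-SVP in the gas phase and the energies are given in electronic energy, unless something else is named; a barrier is counted from the minimum at the reactant end of the path. The bare electronic number for this closure is a barrier of 4.2 kcal/mol in electronic energy above the minimum at the reactant end of the path at ωB97M-V/def2-TZVP//B3LYP-D3(BJ)/def2-SVP in the gas phase.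

Now the ladder of energy kinds. Zero-point energy is the vibrational energy that a molecule keeps even at its lowest vibrational level. With that term included, the calculation has a barrier of 3.6 kcal/mol in electronic energy with zero-point energy above the minimum at the reactant end of the path at ωB97M-V/def2-TZVP//B3LYP-D3(BJ)/def2-SVP in the gas phase. Enthalpy comes next, with a barrier of 3.2 kcal/mol in enthalpy above the minimum at the reactant end of the path at ωB97M-V/def2-TZVP//B3LYP-D3(BJ)/def2-SVP in the gas phase. On the same rung, going from electronic energy to enthalpy at B3LYP-D3(BJ)/def2-SVP in the gas phase moves the barrier, counted from the minimum at the reactant end of the path, by 1.0 kcal/mol, which counts as about the same.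

Then free energy, where the saddle point sits at a barrier of 4.5 kcal/mol in free energy (harmonic, 1 atm) above the minimum at the reactant end of the path at ωB97M-V/def2-TZVP//B3LYP-D3(BJ)/def2-SVP in the gas phase. Switching the treatment of the low modes brings a barrier of 4.1 kcal/mol in free energy (low modes after Grimme, 1 atm) above the minimum at the reactant end of the path at ωB97M-V/def2-TZVP//B3LYP-D3(BJ)/def2-SVP in the gas phase.

The standard state is the remaining switch. With harmonic modes, the entry to note is a barrier of 4.5 kcal/mol in free energy (harmonic, 1 M) above the minimum at the reactant end of the path at ωB97M-V/def2-TZVP//B3LYP-D3(BJ)/def2-SVP in the gas phase. With the Grimme treatment, the entry is a barrier of 4.1 kcal/mol in free energy (low modes after Grimme, 1 M) above the minimum at the reactant end of the path at ωB97M-V/def2-TZVP//B3LYP-D3(BJ)/def2-SVP in the gas phase.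

Where does the step lead? The step has a reaction energy in electronic energy between the minima at the two ends of the path at ωB97M-V/def2-TZVP//B3LYP-D3(BJ)/def2-SVP in the gas phase that comes to -56.7 kcal/mol. The same step shows a reaction energy in electronic energy between the minima at the two ends of the path at B3LYP-D3(BJ)/def2-SVP in the gas phase that comes to -47.0 kcal/mol.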